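`C[C:4]#[N+:8][N-:3][C:6](c1cccnc1)=[O:5]`

Which bonds have to be made and broken among C4, N8, N3, C6 and O5 in `C[C:4]#[N+:8][N-:3][C:6](c1cccnc1)=[O:5]>>C[c:4]1[n:8][n:3][c:6](-c2cccnc2)[o:5]1`? The step drawn here, read from left to right, is a ring closure of an N-acyl nitrile imine to a 1,3,4-oxadiazole. You have one molecule on the left and one on the right. The left-hand molecule is an open chain, with C4 and O5 as the two atoms that meet. At one end, C4 is triply bonded to N8; at the other, O5 is the carbonyl oxygen on C6. N8 bears a formal positive charge and N3 a formal negative charge. What is new on the right? C4-O5 forms. The right-hand molecule is a neutral five-membered ring of two carbons, two nitrogens and one oxygen. Which bond breaks outright? None does, as drawn: the drawing redistributes bond orders around the new bond. The triple bond C4-N8 becomes a double bond, N3-C6 rises to a double bond, and C6-O5 drops to a single bond. And the charges? You find both formal charges gone on the product side. What sits at the reacting atoms? C4 carries a methyl group, and C6, the carbon next to O5, carries a pyridine ring, attached through a ring carbon with one further carbon between that point and the ring nitrogen. For both reaction energies the reactant side's energy is taken off the product side's: a difference between the reactant and the product, each at its lowest located minimum; everything here is at B3LYP-D3(BJ)/def2-SVP in the gas phase, the geometries and harmonic frequencies too; the class is one in which one molecule becomes another. This step has an electronic reaction energy of -31.4 kcal/mol; with zero-point energy it stands at -29.7 kcal/mol: a correction of +1.7 kcal/mol. Zero-point energy is what vibrations hold even at absolute zero; no molecule is gained or lost here, so the correction reflects stiffer or softer vibrations, not more or fewer of them. Class aside, over 14,077 computed steps in which one molecule becomes another, none larger than 26 non-hydrogen atoms, the corrections have their median at 0.0 kcal/mol; -0.9 kcal/mol to +1.8 kcal/mol holds four in five; for a step whose class is not counted, that gives: the electronic reaction energy as it stands, margin 1.8 kcal/mol. In this class by itself 134 steps are counted: a median correction of +1.6 kcal/mol, with four in five from +1.5 kcal/mol to +1.9 kcal/mol; this step's own correction lies inside that range. Knowing the class sharpens the estimate: add 1.6 kcal/mol to the electronic reaction energy of a further step to reach the one with zero-point energy, margin 0.3 kcal/mol, as far as that range reaches from the median; neither margin says how accurate a reaction energy is at this level: each measures the spread of the correction. On this step the coarser rule adds nothing: -31.4 kcal/mol against -29.7 kcal/mol computed, 1.7 kcal/mol apart, inside the coarser rule's margin of 1.8 kcal/mol. The class's rule yields -31.4 kcal/mol plus 1.6 kcal/mol, that is -29.8 kcal/mol, and leaves 0.1 kcal/mol to the computed -29.7 kcal/mol: inside the class's margin of 0.3 kcal/mol; on this step the class's rule is the closer of the two. With the geometries unchanged, a better level, ωB97M-V/def2-TZVP, gives this step an electronic reaction energy of -39.5 kcal/mol.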